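Which bonds change in the step `[CH:1]#[N+:9][NH-:6].FC(F)(F)c1ccc([C:8]#[CH:3])cc1>>FC(F)(F)c1ccc(-[c:8]2[cH:1][n:9][nH:6][cH:3]2)cc1`, and how high is its barrier? In `[CH:1]#[N+:9][NH-:6]` the reacting atoms carry nothing beyond hydrogen: C1 is a terminal carbon with one hydrogen, N6 bears one hydrogen, and N9, between them, bears none. N9 has a positive formal charge and N6 a negative one. In `FC(F)(F)c1ccc([C:8]#[CH:3])cc1` the alkyne carbon C8 bears a phenyl ring, and the other alkyne carbon, C3, bears one hydrogen. That phenyl ring has a trifluoromethyl group para to C8 and no other substituent. The step drawn here, read from left to right, is a 1,3-dipolar cycloaddition of a nitrile imine to an alkyne. The two ends of the three-atom chain of the nitrile imine are C1 and N6, and the two atoms that meet them are C8 and C3. Two bonds form. The new bond C1-C8 joins the carbon end of the chain to the aryl-bearing alkyne carbon, and the new bond N6-C3 joins the nitrogen end to the hydrogen-bearing alkyne carbon. At the saddle point the reacting atoms C1, N9, N6, C3 and C8 form a ring of five atoms. No atom leaves in this step. C1-N9 is drawn as a triple bond in the reactant and C8-C3 as a triple bond in the alkyne, and in the product both are drawn as ring bonds. N9 and N6 stay bonded to each other, and their formal charges are gone from the product as drawn. The product is new by its pyrazole ring, closed through C1-C8 and N6-C3: C8 now bears the aryl group, C1, C3 and N6 bear one hydrogen each, and N9 bears none. Both barriers are electronic energies in the gas phase, counted from the separated molecules, on geometries from B3LYP-D3(BJ)/def2-SVP. This step's barrier reads 6.5 kcal/mol at B3LYP-D3(BJ)/def2-SVP and 8.6 kcal/mol at B3LYP-D3(BJ)/def2-TZVP, a move by +2.1 kcal/mol. Eight of ten of the 103 steps of its class computed alike show a move between +2.0 kcal/mol and +3.6 kcal/mol, with a median of +2.5 kcal/mol: this step lies inside that span. In eight of ten or more of these steps the class's median, added to the barrier at B3LYP-D3(BJ)/def2-SVP, gave the barrier at B3LYP-D3(BJ)/def2-TZVP to within 1.1 kcal/mol: on a next step of the class computed alike allow for that much. On this step itself 6.5 kcal/mol with the median added gives 9.0 kcal/mol, 0.4 kcal/mol from the 8.6 kcal/mol at B3LYP-D3(BJ)/def2-TZVP: within that allowance; without the median added the miss is 2.1 kcal/mol; this step is itself among the 103 steps counted.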